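`[F:6][C:8][F:3].CC(C)(c1ccccc1)[C:7]#[CH:9]>>CC(C)(c1ccccc1)[C:7]1=[CH:9][C:8]1([F:6])[F:3]`

`[F:6][C:8][F:3].COc1ccccc1C(C)(C)[C:7]#[CH:9]>>COc1ccccc1C(C)(C)[C:7]1=[CH:9][C:8]1([F:6])[F:3]`

One class holds both reactions shown: taken from left to right as drawn, either one is an addition of a singlet carbene to an alkyne (a cyclopropene forms).

One methoxy group on the benzene ring is the single change between the two structures: the phenyl member has a hydrogen at that ring position, and the 2-methoxyphenyl member carries the methoxy group there. On the left-hand side of each reaction stand two molecules. One is difluorocarbene, whose carbon C8 bears F6 and F3 and nothing else. The other is a terminal alkyne: C9 carries a hydrogen, and C7 carries a carbon that holds two methyl groups and the benzene ring. On the right-hand side stands one molecule, made of the two partners joined. The bonds it has that the left-hand side has not are C8-C9 and C8-C7, two single bonds from the carbene carbon to the two alkyne carbons. The triple bond C9-C7 of the left-hand side is gone, and a double bond stands between these atoms on the right-hand side. C7, C8 and C9 are now the atoms of a ring. That ring has three members. In the 2-methoxyphenyl member, on both sides of the reaction, the methoxy group sits on the ring carbon next to the one that bears the dimethyl carbon, and the dimethyl carbon is bonded to C7. The group is on no atom whose bonds change and next to no such atom; its oxygen stands four bonds from C7.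

The reaction energies compared are electronic ones, from the single level B3LYP-D3(BJ)/def2-SVP; which member has the lower, that is the more negative, reaction energy is said only for differences above 1.0 kcal/mol; right-hand side less left-hand side, taken between the separate, relaxed molecules of the two sides: that is either member's reaction energy; the structures of reactants and products were optimised once, in the gas phase, and both media use them.

In the gas phase the reaction energy of the phenyl member is -58.6 kcal/mol and that of the 2-methoxyphenyl member -60.1 kcal/mol: the 2-methoxyphenyl member is lower in reaction energy by 1.5 kcal/mol.

The phenyl member has a reaction energy of -58.2 kcal/mol in a conductor-like polarizable continuum model of acetonitrile, the 2-methoxyphenyl member one of -59.8 kcal/mol; the 2-methoxyphenyl member's reaction energy is the lower of the two, by 1.6 kcal/mol.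

The difference, the 2-methoxyphenyl member's reaction energy less the phenyl member's, is itself a reaction energy: that of a formal exchange, the 2-methoxyphenyl member's reaction run forwards and the phenyl member's run backwards.

The shifts from the gas phase to the conductor-like model of acetonitrile are +0.4 kcal/mol (the phenyl member) and +0.3 kcal/mol (the 2-methoxyphenyl member); the difference was -1.5 kcal/mol and becomes -1.6 kcal/mol: a change of 0.1 kcal/mol.

For this class the count runs over 249 pairs, which draw on 147 reactions: the median sizes are 0.4 kcal/mol for the shift of a reaction energy and 0.3 kcal/mol for the change of a difference; in eight pairs out of ten the change stays at 0.8 kcal/mol or less; of 101 pairs with a lower member in the gas phase, that member is still the lower in the conductor-like model of acetonitrile in 77, the other one in none, and the call is too close in 24; the pairs counted for the class include this pair.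

Given a further pair from this class, take the difference in the conductor-like model of acetonitrile to be its value in the gas phase: within 0.8 kcal/mol of that value eight times out of ten; the lower member stays the lower in 77 of 101 pairs that can be ranked; single reaction energies are shifted more, but less than twice as much: 0.4 kcal/mol against 0.3 kcal/mol in the median; the accuracy of the continuum model is not what these counts test.

The rule, applied to this pair, misses by 0.1 kcal/mol, within the 0.8 kcal/mol allowed; and the 2-methoxyphenyl member keeps the lower reaction energy from the gas phase to the conductor-like model of acetonitrile.

How often such an estimate holds was counted on some computed cases of the class; for further cases it may hold less often.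

On the same geometries the more reliable ωB97M-V/def2-TZVP gives gas-phase reaction energies of -51.0 kcal/mol for the phenyl member and -52.7 kcal/mol for the 2-methoxyphenyl member.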